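Let us take our time over the structures, because they are what the forecaster could see: the two molecules and the bonds that change. It could see no number of the calculation. Here is the step as drawn: `c1cc(ccc1C)S(=O)(=O)N/N=C/c1[n+]([n:7]ccc1)[O-].CNC(=O)[CH2:1][Cl:5]>>N(/NS(c1ccc(C)cc1)(=O)=O)=C\c1[n+]([O-])[n+:7](ccc1)[CH2:1]C(=O)NC.[Cl-:5]`. What happens here is an SN2 attack on an alkyl halide by a pyridine-type ring nitrogen. On the substrate, N7 is the unsubstituted ring nitrogen, and the ring nitrogen beside it bears the oxide and a formal plus charge. In the chloroacetamide, C1 is the methylene carbon; it bears Cl5 and stands next to the amide carbonyl. N7-C1 forms and C1-Cl5 breaks.

Now we retell the forecaster's thinking. The forecaster pictured N7 attacking C1 from behind as chloride left. The forecaster reasoned that two neutral partners would give an ion pair, and it expected that charge separation to raise the barrier. The forecaster judged N7 to be a weak nucleophile because the adjacent positive nitrogen would pull density from it. It thought the oxide oxygen would give some density back. The forecaster argued that the amide carbonyl would lower the barrier at C1, and it thought the amide hydrogen could ease the departure of chloride. It also assumed that contacts between the two partners would have to be rearranged, and that this would add to the barrier. The forecaster expected C1-Cl5 to be clearly stretched at the saddle point, and it expected N7-C1 to be clearly longer than a finished bond.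

Over to the calculation. Geometries and energies rest on OrbMol v2, which is a neural network potential. Throughout, energies are gas-phase electronic energy, counted from the partners' complex, except where stated. How high is the saddle point? For this step we get a 48.0 kcal/mol barrier. The blind guess of 31.0 kcal/mol for the barrier lay 17.0 kcal/mol too low. The path was traced from a single initial conformer.

What does that saddle point look like? The three reacting atoms make an angle N7-C1-Cl5 of 167° at the saddle. The charges and the Wiberg bond orders are from GFN2-xTB. How far have the two bonds changed? On the board we write an N7-C1 bond order of 0.41 in the transition state and a C1-Cl5 bond order of 0.45. What about the two partners? We note that the substrate has given up charge at the transition state, and that the chloroacetamide has taken up charge at the transition state.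

Now the lengths, one bond at a time. For the new bond, the computed structure has N7-C1 of length 1.91 Å at the transition state. The guess of 1.95 Å for N7-C1 turned out 0.04 Å too long. Then comes an N7-C1 distance of 1.47 Å at the path's end. For the carbon-chlorine bond, the chloroacetamide has C1-Cl5 of length 1.79 Å in the path's first minimum. The saddle point has a C1-Cl5 separation of 2.42 Å at the saddle. The forecast of 2.35 Å for C1-Cl5 turned out 0.07 Å too short. The potential mimics ωB97M-V/def2-TZVPD.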